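I start with what the forecaster could see. It had the two structures, the bonds that change, the level and the medium. It had no number from the calculation: no energy, no length, no charge. So I read the drawing the way it did, atom by atom.

Partner A is `C[N-:1][O:4][N:9]=[NH2+]`, which bears N1, O4 and N9, and partner B is `C=[CH2:7]`, which bears C7 and H7. In partner A, N1 carries a methyl group and the formal negative charge. O4 links N1 to N9. N9 is double-bonded to a terminal nitrogen that carries the formal positive charge. Partner B is plain ethylene, and H7 is bonded to C7. Two bonds form: N1-H7 and N9-C7. One breaks: C7-H7. So H7 moves from C7 to N1, and C7 ends up bonded to N9. The drawn product is neutral. Both formal charges are gone.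

Now the forecaster's reasoning. The forecaster reasoned that N9 would be the electrophilic end and would seek the π electrons of partner B. It thought the anionic N1 would be a strongly basic site that pulls H7 off that same carbon. It expected the short oxygen bridge to tie the two ends together.

Next, the cost. An unactivated alkene should give no help beyond its π bond. The forecaster argued that breaking a vinylic carbon-hydrogen bond would be costly. It reasoned that the amide nitrogen would accept a proton well. It also reasoned that neutralizing the charges would drive the step strongly downhill. The forecaster judged the barrier by weighing that driving force against the price of moving the hydrogen. It expected a figure above the value that a charge-controlled addition alone would give.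

Then the geometry. The forecaster reasoned that the basic nitrogen would pull hard and that the hydrogen would move easily, so C7-H7 should be clearly stretched. N9-C7 should still be an unfinished contact. It expected both changes to be partly developed with neither complete. The transition state should then sit roughly midway.

Now the calculation. The path runs in one stage, and the saddle point has a single imaginary frequency of 909i cm-1.

How high is it? What follows is electronic energy at ωB97M-V/def2-TZVP on geometries from B3LYP-D3(BJ)/def2-SVP in the gas phase wherever nothing else is named, with each barrier counted from the separated molecules. My opening figure is a barrier in electronic energy above the separated molecules at B3LYP-D3(BJ)/def2-SVP in the gas phase that comes to 32.5 kcal/mol. The figure I carry forward is a barrier in electronic energy above the separated molecules at ωB97M-V/def2-TZVP//B3LYP-D3(BJ)/def2-SVP in the gas phase that comes to 38.2 kcal/mol. The blind forecast of 29.0 kcal/mol for the barrier in electronic energy above the separated molecules at ωB97M-V/def2-TZVP//B3LYP-D3(BJ)/def2-SVP in the gas phase was 9.2 kcal/mol too low.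

What do the two partners pay at the saddle point? The bill opens with 26.9 kcal/mol of electronic energy to distort partner A into its transition-state shape at B3LYP-D3(BJ)/def2-SVP in the gas phase. Next comes 17.5 kcal/mol of electronic energy to distort partner B into its transition-state shape at B3LYP-D3(BJ)/def2-SVP in the gas phase. Against them stands an electronic interaction energy of -12.0 kcal/mol between the two distorted partners at the transition state at B3LYP-D3(BJ)/def2-SVP in the gas phase.

I turn to the frontier orbitals. Partner A has the HOMO of partner A at -5.1 eV at B3LYP-D3(BJ)/def2-SVP and the LUMO of partner A at -2.0 eV at B3LYP-D3(BJ)/def2-SVP. Partner B has the HOMO of partner B at -7.5 eV at B3LYP-D3(BJ)/def2-SVP and the LUMO of partner B at 0.1 eV at B3LYP-D3(BJ)/def2-SVP. The gap from the HOMO of partner B to the LUMO of partner A at B3LYP-D3(BJ)/def2-SVP, 5.5 eV, is larger than the gap from the HOMO of partner A to the LUMO of partner B at B3LYP-D3(BJ)/def2-SVP, 5.2 eV.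

Now the bonds themselves. I take the one that breaks. Its story opens with C7-H7 measuring 1.10 Å at the reactant end of the path. The saddle point shows C7-H7 measuring 1.26 Å at the transition state. The forecast of 1.32 Å for C7-H7 was 0.06 Å too long, which counts as a hit.

I move to the new bond at C7. The saddle point shows N9-C7 measuring 1.99 Å. The forecast of 2.05 Å for N9-C7 was 0.06 Å too long, which counts as a hit. The other end of the path has N9-C7 measuring 1.40 Å at the product end of the path.

The new bond to H7 remains. I read N1-H7 measuring 1.40 Å at the transition state and then N1-H7 measuring 1.02 Å at the product end of the path.

What does the mode across the saddle point stretch? Of the stretching of the three forming and breaking bonds in the imaginary mode, N1-H7 makes up 54%. Of the stretching of the three forming and breaking bonds in the imaginary mode, C7-H7 makes up 43%. Of the stretching of the three forming and breaking bonds in the imaginary mode, N9-C7 makes up 2%.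

I need electrons now, and a measure for them. The bond orders are of Wiberg's kind, in the IAO basis and the charges are IAO charges, at B3LYP-D3(BJ)/def2-SVP. Partner A has taken up 0.07 e of charge at the transition state, and partner B has given up 0.07 e of charge at the transition state.

I finish with the look of the saddle point. It holds an N1-H7 bond order of 0.38 at the transition state, an N9-C7 bond order of 0.46 and a C7-H7 bond order of 0.55. The three forming and breaking bonds have made 41% of their change in bond order on average, with a synchronicity of 0.99 at the transition state. The blind forecast that the transition state would be central holds: the saddle point is central.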